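`c1ncc(nc1)N1CCN(c2c([c:9]cc(C(OCC)=O)c2)N(C[CH:3]=[CH2:1])C(c2cccnc2)=O)CC1`

C1-C9 has to form and C1-C3 has to drop to a single bond in this step: `c1ncc(nc1)N1CCN(c2c([c:9]cc(C(OCC)=O)c2)N(C[CH:3]=[CH2:1])C(c2cccnc2)=O)CC1>>n1cc(ccc1)C(=O)N1c2c(cc(C(OCC)=O)c[c:9]2[CH2:1][CH:3]C1)N1CCN(CC1)c1nccnc1`. What happens here is a closure of a six-membered ring by an aryl radical on an allyl group.

Which atoms carry the open valence? In the reactant it is C9, a carbon of the benzene ring. In the product it is C3, and C1 has become a methylene carbon bonded to both C3 and C9. As drawn, C1 and C3 stay bonded on both sides.

What stands around these atoms? In the reactant, C1 is a terminal methylene carbon. C3 bears one hydrogen and the methylene group that links it to the amide nitrogen. That nitrogen stands on the ring carbon next to C9, and it also bears a carbonyl group joined to a pyridine ring. The other ring neighbour of C9 carries a hydrogen. The ester group and the piperazine ring stand on other carbons of the benzene ring, neither of them next to C9.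

How far apart are C1 and C9 at the transition state, and what has become of C1-C3 there? The computed structure shows C1-C9 at 2.35 Å at the saddle, with a C1-C3 length of 1.34 Å at the transition state.

What do these lengths stand beside? The reactant has a C1-C3 length of 1.32 Å at the path's reactant end. The product has C1-C9 at 1.51 Å in the path's last minimum, along with C1-C3 measuring 1.49 Å at the path's end.

How high is the barrier, and where does the energy of the product stand? For the energies, gas-phase electronic energy is meant, counted from the minimum on the reactant side. Both energies and geometries were computed with a neural network potential, OrbMol v2. This step has a barrier of 4.1 kcal/mol. Its balance is a reaction energy of -39.8 kcal/mol, between the two end minima. The barrier is that of a single starting conformer. The potential imitates ωB97M-V with def2-TZVPD.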